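One step, two structures: `C[C:7]1=[C:3](C)[C@H:9](OC(F)(F)F)[C:1]1=O>>C[C:7](/[C:3](C)=[CH:9]\OC(F)(F)F)=[C:1]=O`. The forecaster thought the four-membered ring would open. The step drawn here, read from left to right, is an electrocyclic ring opening of a cyclobutenone to a vinylketene.

I read the drawing atom by atom and commit to what I see. C1 is joined to C7, C7 to C3, C3 to C9, and C9 back to C1. That is the ring. C1 carries the carbonyl oxygen. C7 and C3 are doubly bonded, and each carries a methyl group. C9 carries a hydrogen and the trifluoromethoxy group.

Now I go to the right-hand side and compare. C1-C9 breaks. C1-C7 rises to a double bond, and C1 ends as the central carbon of a ketene. C3-C9 rises to a double bond. C7-C3 drops to a single bond. The methyl groups stay where they are, and the oxygen on C9 keeps its trifluoromethyl group. That settles what the step does on paper. How high it climbs and what its saddle point looks like are still open.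

I follow the forecaster's road from here. The forecaster reasoned that opening the ring should pay back energy on the way up. It reasoned that a four-electron transition state should cost energy. The forecaster thought the oxygen on C9 should lower the barrier somewhat. It thought the trifluoromethyl group on that oxygen should weaken this help. The forecaster weighed these and guessed a figure for the barrier.

The forecaster expected C1-C9 to be stretched clearly beyond its length in the reactant and yet to be still unsevered, and it guessed a length for that point. The forecaster thought the release from the ring would be only partway at the transition state, and it thought the ketene would be only partly formed. It concluded that the transition state would be central.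

That leaves me three things to settle: the height, the length and the look of the saddle point. I take them in that order. I now go to the calculation, where what follows is electronic energy at ωB97M-V/def2-TZVP on geometries from B3LYP-D3(BJ)/def2-SVP in the gas phase wherever nothing else is named, with each barrier counted from the reactant at its lowest located minimum.

I start with the surroundings of the molecule and take the continuum models one at a time. Going from the gas phase to a conductor-like polarizable continuum model of toluene at B3LYP-D3(BJ)/def2-SVP, in electronic energy, moves the barrier, counted from the reactant at its lowest located minimum, by 0.8 kcal/mol, which counts as about the same. I note that and take the next one. Going from the gas phase to the SMD (solvation model based on density) continuum model of toluene at B3LYP-D3(BJ)/def2-SVP, in electronic energy, raises the barrier, counted from the reactant at its lowest located minimum, by 1.6 kcal/mol. Now the polar side of the pair. Going from the gas phase to a conductor-like polarizable continuum model of acetonitrile at B3LYP-D3(BJ)/def2-SVP, in electronic energy, raises the barrier, counted from the reactant at its lowest located minimum, by 1.5 kcal/mol. One model remains. Going from the gas phase to the SMD (solvation model based on density) continuum model of acetonitrile at B3LYP-D3(BJ)/def2-SVP, in electronic energy, raises the barrier, counted from the reactant at its lowest located minimum, by 2.2 kcal/mol.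

Now the height itself, method by method. Keeping the structures of the saddle point and of the minima on both sides as B3LYP-D3(BJ)/def2-SVP gave them, the barrier in electronic energy above the reactant at its lowest located minimum in the gas phase is 35.1 kcal/mol at B3LYP-D3(BJ)/def2-SVP, 38.6 kcal/mol at M06-2X/6-31G(d), 39.1 kcal/mol at ωB97X-D/6-311+G(d,p), 40.2 kcal/mol at ωB97X-D/def2-SVP and 37.8 kcal/mol at ωB97M-V/def2-TZVP. The blind forecast of 28.0 kcal/mol for the barrier in electronic energy above the reactant at its lowest located minimum at ωB97M-V/def2-TZVP//B3LYP-D3(BJ)/def2-SVP in the gas phase came out 9.8 kcal/mol too low.

I also want the far end of the step. Next comes a 5.9 kcal/mol reaction energy in electronic energy between the separate, relaxed molecules of the two sides at ωB97M-V/def2-TZVP//B3LYP-D3(BJ)/def2-SVP in the gas phase.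

The height is settled, and I go to the geometry. The saddle point has a single imaginary frequency of 532i cm-1. I follow the breaking bond along the path, with C1-C9 at 1.56 Å at the reactant end of the path and then C1-C9 at 2.18 Å at the transition state. The forecast of 2.10 Å for C1-C9 came out 0.08 Å too short, which counts as a hit.

The last question needs electrons as well as distances. For bond orders and charges, charges are IAO charges and bond orders are Wiberg bond orders in the IAO basis, at B3LYP-D3(BJ)/def2-SVP. I begin with the two ends of the breaking bond. One end has 0.36 e on C1 at the reactant end of the path, then 0.41 e on C1 at the transition state. The other end has 0.02 e on C9 at the reactant end of the path, then -0.09 e on C9 at the transition state.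

Now the bonds, one at a time. The saddle point shows C1-C9 with a bond order of 0.36. The other three bonds of the step show C1-C7 with a bond order of 1.33, C3-C9 with a bond order of 1.33 and C7-C3 with a bond order of 1.35. I put a figure on the breaking bond's progress: C1-C9 stands at 64% of its change in bond order. I check the course of the whole path as well, and along the path the bonds change in one stage. That gives me what I need for the look of the saddle point. The blind forecast that the transition state would be central does not hold: this is a late transition state.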